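Which groups sit on or next to the reacting atoms of `N#CC[N:3]=[N+:8]=[N-:4].CC(C)(C)[CH:6]=[CH2:7]>>CC(C)(C)[C@H:6]1[N:4]=[N:8][N:3](CC#N)[CH2:7]1`?

As drawn, from left to right, this step is a 1,3-dipolar cycloaddition of an azide to an alkene.

What does the azide bring? It is `N#CC[N:3]=[N+:8]=[N-:4]`, a chain of three nitrogen atoms. N3 is the inner end of that chain, bonded to a methylene carbon that bears a cyano group. N8 stands in the middle with a formal positive charge. N4 is the outer end, with a formal negative charge and no substituent.

What does the alkene bring? It is `CC(C)(C)[CH:6]=[CH2:7]`. C6 carries one hydrogen and a tert-butyl group, whose quaternary carbon is bonded directly to C6. C7 is the terminal methylene end, with two hydrogens.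

Which atoms are paired? The two ends of the azide chain meet the two ends of the alkene double bond. N3, the nitrogen with the cyanomethyl group, meets C7, the carbon with two hydrogens. N4, the bare nitrogen, meets C6, the carbon with the tert-butyl group.

Which bonds change? N3-C7 forms, and N4-C6 forms in the same step. N3-N8 drops to a single bond, and C7-C6 drops to a single bond. A double line joins N8 and N4 on both sides of the arrow as drawn. No atom leaves either molecule.

What is new in the product, `CC(C)(C)[C@@H:6]1[CH2:7][N:3](CC#N)[N:8]=[N:4]1`? The two new bonds close a ring of five atoms. N3 now bears three single bonds, to N8, to C7 and to the cyanomethyl group. C6 is now a stereocentre, bearing N4, C7, the tert-butyl group and its hydrogen. The drawing of the product holds no formal charge.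

Both barriers count from the separated molecules, at B3LYP-D3(BJ)/def2-SVP, with geometries and harmonic frequencies of that level, as ideal gases at 298.15 K and 1 atm each; in this class two molecules meet at the saddle point. From electronic to Gibbs free energy a barrier adds three changes: zero-point energy, thermal enthalpy, and entropy times minus the temperature. A correction of +14.0 kcal/mol leads from 11.8 kcal/mol in electronic energy to 25.8 kcal/mol in free energy. By itself the entropy term is +13.5 kcal/mol: two molecules that moved freely are one unit at the saddle point, and that motion is now vibration. Over 470 counted reactions of the class: a median of +13.9 kcal/mol, +12.9 kcal/mol to +15.1 kcal/mol for four in five; here it lies inside that range. Among these reactions a correction of +13.9 kcal/mol brought the electronic barrier to the one in free energy, within a margin of 1.2 kcal/mol, in at least four cases in five. For this reaction the sum is 25.7 kcal/mol, the computed barrier 25.8 kcal/mol: a gap of 0.1 kcal/mol, inside the margin.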